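Groups at the reacting atoms, as drawn in `CC[C:2]#[N+:6][CH2-:5].C[C:4]#[C:7]c1ccc(F)cc1>>CC[C:2]1=[N:6][CH2:5][C:4](C)=[C:7]1c1ccc(F)cc1`: an ethyl group on C2, two hydrogens on C5, a methyl group on C4 and a para-fluorophenyl group on C7.

The step drawn here, read from left to right, is a 1,3-dipolar cycloaddition of a nitrile ylide to an alkyne.

Note to self, the nitrile ylide `[CH2-:5][N+:6]#[C:2]CC` first: read it as a chain of three atoms, C2, N6 and C5, with C2 and C5 as its ends. C2 is triple-bonded to N6, which carries the formal plus charge. C5 is singly bonded to N6 and carries the formal minus charge. The alkyne `C[C:4]#[C:7]c1ccc(F)cc1` is internal: C7-C4 is its triple bond, neither carbon bears a hydrogen, and the fluorine stands para to C7 on the benzene ring. Two bonds form, each from an end of the ylide to an alkyne carbon. C2-C7 links the ethyl-bearing end to the aryl-bearing carbon, and C5-C4 links the methylene end to the methyl-bearing carbon. Watch the pairing: ethyl end with aryl carbon, methylene end with methyl carbon. No bond breaks as drawn. New in `CC[C:2]1=[N:6][CH2:5][C:4](C)=[C:7]1c1ccc(F)cc1` is a five-membered ring containing one nitrogen. In that ring, C2 is double-bonded to N6 and has lost its triple bond, N6 is formally neutral, C7-C4 is a double bond, and C5 is a neutral methylene between N6 and C4.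

The two barriers are taken from the separated molecules; one level serves throughout, B3LYP-D3(BJ)/def2-SVP in the gas phase, for geometries and harmonic frequencies too; in this class two molecules meet at the saddle point.

Vibrations keep half a quantum each even at absolute zero: the zero-point energy; its change on the way to the saddle point goes into the barrier.

For this step the calculation gives 6.7 kcal/mol in electronic energy and 7.4 kcal/mol with zero-point energy: its correction is +0.7 kcal/mol.

167 steps counted for the class: a median correction of +0.9 kcal/mol, four in five between +0.5 kcal/mol and +1.2 kcal/mol; this step's correction lies inside that range.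

To estimate a further step of this class, add 0.9 kcal/mol to its electronic barrier and expect to be within 0.4 kcal/mol, as for at least four in five counted steps.

For this step the sum is 7.6 kcal/mol, the computed barrier 7.4 kcal/mol: a gap of 0.2 kcal/mol, inside the margin.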